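In `C[C:2](=[CH2:8])[C-:1](c1cccc(F)c1)[N+:4](C)=[CH2:9]>>C[C:2]1=[C:1](c2cccc(F)c2)[N:4](C)[CH2:9][CH2:8]1`, the one bond that has to be made is C9-C8, and no bond has to be broken outright. C8 and C9 are the two methylene ends of an open chain of five atoms, running C8, C2, C1, N4, C9, so joining these ends closes a ring. C1 carries the formal negative charge and the fluorophenyl ring, N4 carries the formal positive charge and a methyl group, and C2 carries the other methyl group. In the drawn product, both formal charges are gone and the five-membered ring holds N4, C9, C8, C2 and C1. The drawings also demand a new arrangement of the remaining bonds: N4-C9 drops to a single bond, C2-C8 drops to a single bond, and C1-C2 rises to a double bond. The step drawn here, read from left to right, is a 1,5-electrocyclisation of a C-vinyl azomethine ylide.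

The saddle point and the minima on both sides were optimised at B3LYP-D3(BJ)/def2-SVP, and each further level named here is a single point on those structures. How high does the saddle point lie above the open reactant, and how much energy separates the reactant from the ring? How far does each answer depend on the level? What follows is electronic energy at B3LYP-D3(BJ)/def2-SVP in the gas phase, with each barrier counted from the reactant at its lowest located minimum, wherever nothing else is named. Closing C9-C8 requires an 11.0 kcal/mol barrier above the reactant at its lowest located minimum, in electronic energy at B3LYP-D3(BJ)/def2-SVP in the gas phase. For the whole step, the calculation arrives at a reaction energy that comes to -43.6 kcal/mol between the reactant and the product, each at its lowest located minimum, in electronic energy at B3LYP-D3(BJ)/def2-SVP in the gas phase.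

What remains once the dispersion term is removed? The same structures then have an 11.0 kcal/mol barrier above the reactant at its lowest located minimum, in electronic energy at B3LYP/def2-SVP//B3LYP-D3(BJ)/def2-SVP in the gas phase. The ring closure comes with a reaction energy that comes to -44.6 kcal/mol between the reactant and the product, each at its lowest located minimum, in electronic energy at B3LYP/def2-SVP//B3LYP-D3(BJ)/def2-SVP in the gas phase. In direct terms, at B3LYP-D3(BJ)/def2-SVP, in electronic energy, the D3(BJ) dispersion term moves the barrier, counted from the reactant at its lowest located minimum, by 0.0 kcal/mol: the two values count as about the same.

The next single point changes both functional and basis set. Here the ring closure has an 11.8 kcal/mol barrier above the reactant at its lowest located minimum, in electronic energy at M06-2X/6-311+G(d,p)//B3LYP-D3(BJ)/def2-SVP in the gas phase. The step as a whole has a reaction energy that comes to -47.1 kcal/mol between the reactant and the product, each at its lowest located minimum, in electronic energy at M06-2X/6-311+G(d,p)//B3LYP-D3(BJ)/def2-SVP in the gas phase. Set against B3LYP-D3(BJ)/def2-SVP, M06-2X/6-311+G(d,p)//B3LYP-D3(BJ)/def2-SVP moves the barrier, counted from the reactant at its lowest located minimum, by 0.8 kcal/mol: the two values count as about the same; both barriers are in electronic energy in the gas phase.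

One further single point stands on the same structures. Its energies give the closure a 10.0 kcal/mol barrier above the reactant at its lowest located minimum, in electronic energy at ωB97M-V/def2-TZVP//B3LYP-D3(BJ)/def2-SVP in the gas phase. For the whole step, they give a reaction energy that comes to -50.7 kcal/mol between the reactant and the product, each at its lowest located minimum, in electronic energy at ωB97M-V/def2-TZVP//B3LYP-D3(BJ)/def2-SVP in the gas phase. Set against B3LYP-D3(BJ)/def2-SVP, ωB97M-V/def2-TZVP//B3LYP-D3(BJ)/def2-SVP moves the barrier, counted from the reactant at its lowest located minimum, by 1.0 kcal/mol: the two values count as about the same; both barriers are in electronic energy in the gas phase.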